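`[CH:2]#[N+:3][CH2-:5].C[C:7](C)=[N:1]c1ccco1`

Two methyl groups sit on C7 and a furan ring sits on N1 in the reaction as drawn: `[CH:2]#[N+:3][CH2-:5].C[C:7](C)=[N:1]c1ccco1>>C[C:7]1(C)[CH:2]=[N:3][CH2:5][N:1]1c1ccco1`. In the other molecule, C2 carries one hydrogen and C5 carries two, with N3 between them; N3 holds the formal positive charge and C5 the formal negative one. Partner A is `[CH:2]#[N+:3][CH2-:5]`, which bears C2, N3 and C5, and partner B is `C[C:7](C)=[N:1]c1ccco1`, which bears N1 and C7. The step drawn here, read from left to right, is a 1,3-dipolar cycloaddition of a nitrile ylide to an imine.

Two bonds form, C2-C7 and C5-N1, and no bond is drawn as breaking. C7-N1 drops to a single bond, and C2-N3 drops from a triple to a double bond. The product holds a five-membered ring, with both methyl groups on one ring carbon and the furan ring on a ring nitrogen. The drawing leaves several matters open. C7 carries two methyl groups and C2 carries one hydrogen, and the other new bond joins the methylene end to the nitrogen that bears the furan ring: do the two new bonds keep pace with each other, or does one of them run ahead? Which partner gives up electrons on the way to the saddle point? What does it cost to bend each partner into shape, and how high is the climb?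

The optimised structure of the saddle point has a single imaginary frequency of 371i cm-1 and C2-C7 at 2.12 Å and C5-N1 at 2.59 Å at the transition state. The product carries a C2-C7 distance of 1.52 Å at the product end of the path and a C5-N1 distance of 1.47 Å. How far has each new bond come? Charges are IAO charges and bond orders are Wiberg bond orders in the IAO basis, at B3LYP-D3(BJ)/def2-SVP. The calculation finds C2-C7 with a bond order of 0.37 at the transition state and C5-N1 with a bond order of 0.17. C2-C7 stands at 38% of its change in bond order, and C5-N1 stands at 18% of its change in bond order. Along the path C5-N1 lags behind C2-C7. Of the bonds already present in the two partners, the same structure has C7-N1 with a bond order of 1.48 at the transition state and N3-C5 with a bond order of 1.55. On the overall course of the step, along the path the bonds change in one stage, and the saddle point is early.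

The direction of electron flow can be read from the charges on the two partners. Partner A has given up 0.23 e of charge at the transition state, and partner B has taken up 0.23 e of charge at the transition state. Among the frontier orbitals, the gap from the HOMO of partner B to the LUMO of partner A at B3LYP-D3(BJ)/def2-SVP, 5.3 eV, is larger than the gap from the HOMO of partner A to the LUMO of partner B at B3LYP-D3(BJ)/def2-SVP, 4.8 eV.

The energies come next, and for them, here the level is ωB97X-D/def2-TZVP//B3LYP-D3(BJ)/def2-SVP in the gas phase, energies are told in electronic energy and a barrier is measured from the complex of the two partners, save where something else is named. Bending the two partners into their shapes at the saddle point has a cost on each side: the electronic distortion energy of partner B at B3LYP-D3(BJ)/def2-SVP in the gas phase, 11.6 kcal/mol, is larger than that of partner A, 10.3 kcal/mol. Against this cost stands an electronic interaction energy of -16.2 kcal/mol between the two distorted partners at the transition state at B3LYP-D3(BJ)/def2-SVP in the gas phase.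

How high, then, is the step? The climb comes out as a barrier of 13.8 kcal/mol in electronic energy above the complex of the two partners at ωB97X-D/def2-TZVP//B3LYP-D3(BJ)/def2-SVP in the gas phase. The path ends in the ring, with a reaction energy of -57.3 kcal/mol in electronic energy between the minima at the two ends of the path at ωB97X-D/def2-TZVP//B3LYP-D3(BJ)/def2-SVP in the gas phase.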